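`CC[C:7]#[N+:6][N-:3]C.C[C:2](C1CC1)=[CH2:8]`

One group changes and nothing else: the cyclopropyl ring on C2 of the alkene `C[C:2](C1CC1)=[CH2:8]` is replaced by the acetyl group of `CC(=O)[C:2](C)=[CH2:8]`. C2 carries a methyl group in both alkenes, and C8 is the bare methylene end of the double bond in both. Each alkene meets the same molecule, `CC[C:7]#[N+:6][N-:3]C`, a three-atom chain with C7 at one end, N6 in the middle with a formal plus charge, and N3 at the other end with a formal minus charge. With the cyclopropyl alkene the reaction reads `CC[C:7]#[N+:6][N-:3]C.C[C:2](C1CC1)=[CH2:8]>>CC[C:7]1=[N:6][N:3](C)[CH2:8][C@@:2]1(C)C1CC1`. C7-C2 forms, N3-C8 forms, a five-membered ring closes, C7-N6 drops from a triple to a double bond, and C2-C8 drops to a single bond. The changed group stands directly on C2, an atom that gains a bond.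

A chemist planning this swap has a few things to ask. How high is the barrier in each case? How far has each new bond come when the molecules reach the top of the path? How evenly do the two bonds grow, and where on the path does the top lie? How much energy does the step give out by the end?

On the energies, unless something else is named, barriers are counted from the separated molecules and given in electronic energy, in the gas phase, at ωB97M-V/def2-TZVP//B3LYP-D3(BJ)/def2-SVP. In the calculation, from the acetyl member to the cyclopropyl member the barrier in electronic energy above the separated molecules at ωB97M-V/def2-TZVP//B3LYP-D3(BJ)/def2-SVP in the gas phase goes up by 8.2 kcal/mol, from 0.2 kcal/mol to 8.4 kcal/mol.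

Now the top of the path for each pair of molecules. The bond orders are of Wiberg's kind, in the IAO basis, at B3LYP-D3(BJ)/def2-SVP. The bond to ask about next is C7-C2, the new bond on the atom with the changed group. How much of its change has it made? The share of its change in bond order that C7-C2 has made at the transition state of the cyclopropyl member, 25%, is larger than that at the transition state of the acetyl member, 18%.

The other new bond, N3-C8, closes at the methylene end, one atom away from the changed group. What about this bond, and the pair of bonds taken as one? The two members are about the same in the mean share of their change in bond order that the two forming bonds have made and the share of its change in bond order that N3-C8 has made, all at the transition state.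

How evenly do the two share the work? The synchronicity at the transition state of the acetyl member, 0.81, is smaller than that at the transition state of the cyclopropyl member, 0.98. Inside the cyclopropyl member, C7-C2 and N3-C8 are about equally far along at the transition state of the cyclopropyl member. And the position on the path? The transition state is early in both members.

Then the end of the step, the finished five-membered ring. Once the ring is closed, the reaction energy in electronic energy between the separate, relaxed molecules of the two sides at ωB97M-V/def2-TZVP//B3LYP-D3(BJ)/def2-SVP in the gas phase for the acetyl member, -68.5 kcal/mol, and that for the cyclopropyl member, -69.4 kcal/mol, are about the same.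

The two barriers can be read once more from the geometry calculations. The barrier in electronic energy above the separated molecules at B3LYP-D3(BJ)/def2-SVP in the gas phase for the cyclopropyl member, 4.7 kcal/mol, is higher than that for the acetyl member, -3.9 kcal/mol.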